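`[H]/N=[C:3](/N)[CH:1](C)/[C-:7]=[O+:2]/[H]`

You start with the groups on the reacting atoms: C1 carries a hydrogen and a methyl group, C3 carries an imine nitrogen and an amino group, and C7, joined to C1, has O2 as its other neighbour, with a hydrogen on O2: `[H]/N=[C:3](/N)[CH:1](C)/[C-:7]=[O+:2]/[H]>>[H]/N=[C:3](N)\[C:7]([OH:2])=[CH:1]\C`. The steps classed with this one are steps that start from one molecule, taken from a public data set and computed anew; they share one pattern of bonds with it: a carbon-carbon bond forms, a carbon-carbon bond breaks, a carbon-carbon single bond becomes a double bond and a carbon-oxygen double bond becomes a single bond. The sorting looks at the changing bonds and at which of them share an atom, at nothing beyond in the molecule; the members hold up to 10 non-hydrogen atoms. What is the reactant, then? It is one neutral molecule with two formal charges, negative on C7 and positive on O2. C7 has just two neighbours, C1 and O2, and bears no hydrogen. C3 is joined to C1 and to the two nitrogens, one of them by a double bond. Which bonds change? C7-C3 forms and C3-C1 breaks, so C3 passes from C1 to its neighbour C7. C7-O2 drops to a single bond, and C7-C1 rises to a double bond. At the saddle point C1, C3 and C7 form a three-membered ring, and O2 lies outside it. What is new in the product? The formal charges are gone, and C7 now bears C3 and a hydroxy group. Electronic energies in the gas phase, barriers from the minimum at the reactant end of the path; both levels on geometries from B3LYP-D3(BJ)/def2-SVP. The barrier of this step: 19.4 kcal/mol at B3LYP-D3(BJ)/def2-SVP; 21.4 kcal/mol at ωB97M-V/def2-TZVP; the move, +2.0 kcal/mol. Of its class 62 steps are computed alike: for them that move has a median of +2.4 kcal/mol, and eight of ten lie between +0.4 kcal/mol and +3.7 kcal/mol: this step lies inside that span. Take the barrier at B3LYP-D3(BJ)/def2-SVP of a next step computed alike and add the median of its class; the barrier at ωB97M-V/def2-TZVP should lie within 2.0 kcal/mol of that: in the class itself that held for eight of ten or more of the steps. Left as it stands, this step's 19.4 kcal/mol at B3LYP-D3(BJ)/def2-SVP lies 2.0 kcal/mol from its barrier at ωB97M-V/def2-TZVP; adding the median gives 21.8 kcal/mol and leaves 0.4 kcal/mol: within the allowance. This step is itself among the 62 steps counted.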